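What changes in this ring closure when the methyl group on the alkene is swapped for a carbamoyl group?

Start with what stays the same. Both reactions begin from the one molecule `CC#[N+][N-]c1ccccc1`, and in both it meets an alkene with a terminal methylene end. Here is the methyl member as drawn: `C[C:7]#[N+:4][N-:2]c1ccccc1.C[CH:8]=[CH2:1]>>C[C:7]1=[N:4][N:2](c2ccccc2)[CH2:1][C@H:8]1C`. Two bonds form, C7-C8 and N2-C1. C8-C1 drops to a single bond, and the triple bond C7-N4 ends up double. The product carries a five-membered ring.

The carbamoyl member differs in one place. Its alkene is `[CH2:1]=[CH:8]C(N)=O` where the methyl member has `[CH2:1]=[CH:8]C`. The group stands on C8, an atom that gains a bond in this step, and C1 at the other end of the double bond carries hydrogens alone.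

Three questions follow. What happens to the barrier? Which of the two new bonds answers to the swap, the one at C8 or the one at C1? And what sits on the carbons that react?

Take the barrier. Unless something else is named, an energy here is an electronic energy at ωB97M-V/def2-TZVP on geometries from B3LYP-D3(BJ)/def2-SVP in the gas phase and a barrier is counted from the separated molecules. In the calculation, from the methyl member to the carbamoyl member the barrier in electronic energy above the separated molecules at ωB97M-V/def2-TZVP//B3LYP-D3(BJ)/def2-SVP in the gas phase goes down by 7.7 kcal/mol, from 6.8 kcal/mol to -0.9 kcal/mol.

Now look at each transition state. The charges are IAO charges and the bond orders are of Wiberg's kind, in the IAO basis, at B3LYP-D3(BJ)/def2-SVP. The transition state is early in both members.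

The group sits on C8, and the bond to ask about now is C7-C8. The optimised structures have C7-C8 at 2.30 Å and N2-C1 at 2.46 Å at the transition state of the methyl member, and C7-C8 at 2.31 Å and N2-C1 at 2.36 Å at the transition state of the carbamoyl member. The two members are about the same in the C7-C8 distance and the charge on N2, all at the transition state. Then N2-C1, the bond at the other end of the alkene. N2-C1 at the transition state of the methyl member, 2.46 Å, is longer than that bond at the transition state of the carbamoyl member, 2.36 Å. How evenly do the two new bonds come along in the carbamoyl member? N2-C1 and C7-C8 are about equally far along at the transition state of the carbamoyl member.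

What sits on the carbons of C7-C8? The charge on C8 at the transition state of the carbamoyl member, -0.21 e, is more negative than that at the transition state of the methyl member, -0.14 e, and the charge on C7 at the transition state of the methyl member, 0.06 e, is more negative than that at the transition state of the carbamoyl member, 0.11 e.

Where does each step end? The reaction energy in electronic energy between the separate, relaxed molecules of the two sides at ωB97M-V/def2-TZVP//B3LYP-D3(BJ)/def2-SVP in the gas phase for the carbamoyl member, -69.8 kcal/mol, is lower than that for the methyl member, -68.3 kcal/mol.

A second pair of barriers comes from the method used for the geometries. The barrier in electronic energy above the separated molecules at B3LYP-D3(BJ)/def2-SVP in the gas phase for the carbamoyl member, -4.0 kcal/mol, is lower than that for the methyl member, 3.4 kcal/mol.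

And the N2-C1 distance at the transition state: does it go along with the barrier in this pair?

In this pair the lower barrier in electronic energy above the separated molecules at ωB97M-V/def2-TZVP//B3LYP-D3(BJ)/def2-SVP in the gas phase goes with the shorter N2-C1 distance at the transition state.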